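Which bonds have to be made and broken in `C[S:9][O:6][CH2:4][C:1]#[C:3]c1ccoc1>>C[S@@:9](=[O:6])[C:3](c1ccoc1)=[C:1]=[CH2:4]`? C3-S9 has to form, and C4-O6 has to break. As drawn, from left to right, this step is a [2,3]-sigmatropic rearrangement of a propargylic sulfenate to an allenyl sulfoxide.

Now look at the reactant, `C[S:9][O:6][CH2:4][C:1]#[C:3]c1ccoc1`. What sits at the reacting atoms? S9 is a divalent sulfur that carries a methyl group and O6, and O6 links it to the methylene carbon C4. C4 is attached to C1, and C1 is joined by a triple bond to C3. And what does C3 carry? It bears a furan ring, attached through a ring carbon that has no bond to the ring oxygen. The new bond joins the two ends of the chain S9, O6, C4, C1, C3, and at the saddle point these reacting atoms form a ring of five atoms.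

What is new in the product, `[CH2:4]=[C:1]=[C:3](c1ccoc1)[S@@:9](C)=[O:6]`? C1-C4 rises to a double bond and C3-C1 is drawn double, which gives an allene with a methylene end at C4. O6-S9 rises to a double bond, and C3 now bears the sulfoxide sulfur S9 as well as the furan ring.

Electronic energies in the gas phase, barriers from the reactant at its lowest located minimum; both levels on geometries from B3LYP-D3(BJ)/def2-SVP. From B3LYP-D3(BJ)/def2-SVP to B3LYP-D3(BJ)/def2-TZVP this step's barrier goes from 22.5 kcal/mol to 16.6 kcal/mol: by -5.9 kcal/mol. The moves of 138 steps computed alike in its class have the median -5.2 kcal/mol; eight of ten of those steps lie between -6.1 kcal/mol and -4.3 kcal/mol: this step lies inside that span. The B3LYP-D3(BJ)/def2-TZVP barrier of a next step computed alike is estimated from its B3LYP-D3(BJ)/def2-SVP barrier by adding the class's median, and 0.9 kcal/mol is the allowance: eight of ten or more of the steps counted came within the allowance. With nothing added this step's barriers at B3LYP-D3(BJ)/def2-SVP and at B3LYP-D3(BJ)/def2-TZVP lie 5.9 kcal/mol apart; with the median added the sum reads 17.3 kcal/mol and misses by 0.7 kcal/mol: within the allowance. The 138 steps counted do not include this step.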